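Two reactions as drawn: `CO[C:5]1=[CH:8][C:3](=O)[C@@H:2]1C>>CO/[C:5]([CH:8]=[C:3]=O)=[CH:2]/C` and `C[C@H:2]1[C:3](=O)[CH:8]=[C:5]1c1ccccc1Cl>>C/[CH:2]=[C:5](/c1ccccc1Cl)[CH:8]=[C:3]=O`. Taken from left to right as drawn, the one reaction is an electrocyclic ring opening of a cyclobutenone to a vinylketene and so is the other.

The single change between the two structures is the group on C5: the methoxy member carries a methoxy group there, attached through its oxygen, and the 2-chlorophenyl member carries a 2-chlorophenyl group, attached through a ring carbon whose neighbouring ring position bears the chlorine. On the left-hand side of each reaction stands a four-membered ring with a ketone in it. Its atoms are C2, C3, C5 and C8; C3 is the carbonyl carbon and C8-C5 is the ring double bond. On the right-hand side stands an open chain, with C3 as the central carbon of a ketene unit, bonded to C8 and to the oxygen. In both members C3-C2 breaks and the ring is gone. C3-C8 rises to a double bond, C5-C2 rises to a double bond, and C8-C5 drops to a single bond. On each side the changed group sits directly on C5, an atom whose bonds change, and next to C2 and C8. On the left, C5 is a ring atom of the double bond; on the right, it is the chain carbon joined to C2 by a double bond and to C8 by a single bond.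

Neither the kind of energy nor the level changes: each number is an electronic reaction energy at B3LYP-D3(BJ)/def2-SVP; a reaction energy is, for both members, the difference between the reactant and the product, each at its lowest located minimum, left-hand side subtracted from right-hand side; the structures of reactants and products were optimised once, in the gas phase, and both media use them; a difference of 1.0 kcal/mol or less is too close to call; above that, the lower reaction energy is the more negative or less positive one. In the gas phase, 2.2 kcal/mol is computed as the reaction energy of the methoxy member, 0.2 kcal/mol as that of the 2-chlorophenyl member; the difference comes to 2.0 kcal/mol, and the lower value belongs to the 2-chlorophenyl member. The methoxy member's reaction energy in a conductor-like polarizable continuum model of toluene amounts to 4.0 kcal/mol, the 2-chlorophenyl member's to 1.3 kcal/mol: the 2-chlorophenyl member is lower in reaction energy by 2.7 kcal/mol. The difference, the 2-chlorophenyl member's reaction energy less the methoxy member's, is itself a reaction energy: that of a formal exchange, the 2-chlorophenyl member's reaction run forwards and the methoxy member's run backwards. The step from the gas phase to the conductor-like model of toluene changes the reaction energy of the methoxy member by +1.8 kcal/mol and that of the 2-chlorophenyl member by +1.1 kcal/mol: the difference goes from -2.0 kcal/mol to -2.7 kcal/mol, a change of 0.7 kcal/mol. Within the class (275 counted pairs from 256 reactions), this change of medium shifts a reaction energy by 1.0 kcal/mol and the difference within a pair by 0.3 kcal/mol, median sizes; in eight pairs out of ten the difference changes by at most 0.5 kcal/mol; 198 pairs can be ranked in the gas phase, and in the conductor-like model of toluene the ranking is unchanged in 188, reversed in none and lost, as too close, in 10; this pair is part of that count. For a pair of the class that was not counted, estimate the difference in the conductor-like model of toluene by the one in the gas phase; eight times out of ten the two lie within 0.5 kcal/mol; in 188 of the 198 ranked pairs the lower member stays the same; one reaction energy alone shifts by 1.0 kcal/mol in the median, at least double the 0.3 kcal/mol of a difference; the 0.5 kcal/mol reflects how the differences scatter, not how accurate the continuum model is. For this pair the rule is off by 0.7 kcal/mol, a miss outside the 0.5 kcal/mol that covers eight pairs in ten; the 2-chlorophenyl member stays the lower member, in the gas phase and in the conductor-like model of toluene.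

How often such an estimate holds was counted on some computed cases of the class; for further cases it may hold less often.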